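Start with what hangs on the reacting atoms in `C1CC1[C:9]#[N+:2][O-:6].CN(C)[C:3]#[C:5]C>>CN(C)[c:3]1[c:9](C2CC2)[n:2][o:6][c:5]1C`. The step drawn here, read from left to right, is a 1,3-dipolar cycloaddition of a nitrile oxide to an alkyne. The nitrile oxide `[O-:6][N+:2]#[C:9]C1CC1` carries a cyclopropyl ring on C9, and that carbon is triple-bonded to N2, which holds the positive charge and bears O6 with its negative charge. The alkyne `C[C:5]#[C:3]N(C)C` has a dimethylamino group on C3, attached through its nitrogen, and a methyl group on C5, and neither triple-bonded carbon bears a hydrogen. C9-C3 forms as a new carbon-carbon bond, and O6-C5 forms as a new carbon-oxygen bond. The saddle point has the reacting atoms C9, N2, O6, C5 and C3 in a ring of five atoms. The product `C[c:5]1[o:6][n:2][c:9](C2CC2)[c:3]1N(C)C` is a neutral five-membered ring with N2 and O6 as neighbours, in which C9 bears the cyclopropyl ring, C3 the dimethylamino group and C5 the methyl group. C9-N2 and C3-C5 are ring bonds there, no longer drawn as triple bonds. Counted from the complex of the two partners: electronic energies, gas phase, geometries from B3LYP-D3(BJ)/def2-SVP throughout. +0.9 kcal/mol: by so much this step's barrier moves from B3LYP-D3(BJ)/def2-SVP, 23.3 kcal/mol, to B3LYP-D3(BJ)/def2-TZVP, 24.2 kcal/mol. The moves of 37 steps computed alike in its class have the median +0.3 kcal/mol; the middle eight tenths reach from -0.3 kcal/mol to +0.9 kcal/mol: this step lies at the upper edge of that span. At +0.3 kcal/mol the class's median move adds little, so the allowance matters most; take the barrier at B3LYP-D3(BJ)/def2-SVP of a next step computed alike and add the median of its class; the barrier at B3LYP-D3(BJ)/def2-TZVP should lie within 0.6 kcal/mol of that: eight of ten or more of the counted steps lay inside. The bare distance between this step's two barriers is 0.9 kcal/mol; with the median added the sum reads 23.6 kcal/mol and misses by 0.6 kcal/mol: within the allowance. The 37 steps counted include this step.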